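Each of the two partners carries a trifluoroacetyl group at a reacting atom. In the dipole `C[N+:9](=[CH2:7])[N-:1]C(=O)C(F)(F)F`, that group sits on the formally anionic nitrogen N1. The neighbouring N9 bears a methyl group and a formal positive charge, and C7 on its other side is a methylene end. In the alkene `O=C(C(F)(F)F)[CH:5]=[CH2:4]`, the group sits on C5, and C4 is a methylene end. The step as drawn is `C[N+:9](=[CH2:7])[N-:1]C(=O)C(F)(F)F.O=C(C(F)(F)F)[CH:5]=[CH2:4]>>C[N:9]1[CH2:7][CH2:4][C@@H:5](C(=O)C(F)(F)F)[N:1]1C(=O)C(F)(F)F`.

The step drawn here, read from left to right, is a 1,3-dipolar cycloaddition of an azomethine imine to an alkene.

C7-C4 and N1-C5 are new bonds, and C7-N9 and C4-C5 each drop to a single bond. The product is a five-membered ring with two adjacent nitrogen atoms. The transition state treated here is endo, with the alkene's carbonyl group s-cis to the C4-C5 double bond.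

The forecaster reasoned that the trifluoroacetyl group on the alkene would speed the addition. It expected the trifluoroacetyl group on N1 to pull electron density out of the dipole and leave it less nucleophilic. The forecaster judged the frontier-orbital match to be only moderate. It expected a barrier somewhat above the very low values of ideally matched partners. For the overall energy, the forecaster reasoned that two new single bonds would replace one carbon-carbon pi bond and the delocalized pi system of the dipole. It expected a downhill step to a product free of charge separation. The forecaster thought the lost delocalization of the acylated dipole would cost some energy, and it expected a release a bit below that of unsubstituted cases.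

Here the level is ωB97M-V/def2-TZVP//B3LYP-D3(BJ)/def2-SVP in the gas phase, energies are told in electronic energy and a barrier is measured from the separated molecules, save where something else is named. The calculation arrives at a barrier of 9.7 kcal/mol above the separated molecules, in electronic energy at ωB97M-V/def2-TZVP//B3LYP-D3(BJ)/def2-SVP in the gas phase. The blind forecast of 11.0 kcal/mol for the barrier in electronic energy above the separated molecules at ωB97M-V/def2-TZVP//B3LYP-D3(BJ)/def2-SVP in the gas phase proved 1.3 kcal/mol too high, which counts as a hit.

The same saddle point can also be quoted at other levels. With the saddle point and the minima on both sides kept as optimised at B3LYP-D3(BJ)/def2-SVP, the barrier in electronic energy above the separated molecules in the gas phase comes to 2.3 kcal/mol at B3LYP-D3(BJ)/def2-SVP, 2.0 kcal/mol at B3LYP-D3(BJ)/6-31G(d), 2.0 kcal/mol at PBE0-D3(BJ)/def2-SVP, 9.9 kcal/mol at ωB97X-D/6-311+G(d,p) and 9.7 kcal/mol at ωB97M-V/def2-TZVP. The comparison can then be taken one level at a time. For the first alternative, with B3LYP-D3(BJ)/def2-SVP as the reference, B3LYP-D3(BJ)/6-31G(d)//B3LYP-D3(BJ)/def2-SVP moves the barrier, counted from the separated molecules, by no more than 0.3 kcal/mol, in electronic energy in the gas phase: the two values count as about the same. For the second, with B3LYP-D3(BJ)/def2-SVP as the reference, PBE0-D3(BJ)/def2-SVP//B3LYP-D3(BJ)/def2-SVP moves the barrier, counted from the separated molecules, by no more than 0.3 kcal/mol, in electronic energy in the gas phase: the two values count as about the same. For the third, with B3LYP-D3(BJ)/def2-SVP as the reference, ωB97X-D/6-311+G(d,p)//B3LYP-D3(BJ)/def2-SVP gives a barrier, counted from the separated molecules, that is 7.6 kcal/mol higher, in electronic energy in the gas phase.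

What remains is where the step leads. The path has a reaction energy that comes to -39.9 kcal/mol between the minima at the two ends of the path, in electronic energy at B3LYP-D3(BJ)/def2-SVP in the gas phase. The step carries a reaction energy that comes to -43.9 kcal/mol between the minima at the two ends of the path, in electronic energy at ωB97M-V/def2-TZVP//B3LYP-D3(BJ)/def2-SVP in the gas phase. The calculation also returns a reaction energy that comes to -44.7 kcal/mol between the separate, relaxed molecules of the two sides, in electronic energy at ωB97M-V/def2-TZVP//B3LYP-D3(BJ)/def2-SVP in the gas phase. The blind forecast of -34.0 kcal/mol for the reaction energy in electronic energy between the separate, relaxed molecules of the two sides at ωB97M-V/def2-TZVP//B3LYP-D3(BJ)/def2-SVP in the gas phase proved 10.7 kcal/mol too high.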